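Which bonds change in the step `O([O-:7])[N+:9](=[CH2:8])[CH3:2]>>O([O:7][CH3:2])[N:9]=[CH2:8]`, and how high is its barrier? In this step a carbon-oxygen bond forms and a carbon-nitrogen bond breaks; the steps of its class, steps that start from one molecule, taken from a public data set and computed anew, all share this pattern of bonds between the same elements. In the steps of one class the same bonds change and the same ones share an atom; the members have at most 10 non-hydrogen atoms.

The reactant is a single open-chain molecule of five non-hydrogen atoms, with one formal positive charge and one formal negative charge on different atoms. N9 carries the positive charge and has three neighbours: the methyl carbon C2, the methylene carbon C8, joined to it by a double bond, and an oxygen atom without a label. That oxygen links N9 to O7. O7 stands at the end of the chain, bears the negative charge and has no further neighbour. C2 bears three hydrogens, and its one bond to a non-hydrogen atom is the bond to N9. Between C2 and O7 the drawing shows two atoms, N9 and the unlabelled oxygen. The step transfers the methyl group from N9 to O7 within the one molecule: C2-N9 breaks and C2-O7 forms. In the product `[CH2:8]=[N:9]O[O:7][CH3:2]` the new bond is C2-O7: O7 now bears the methyl group and the unlabelled oxygen, N9 bears that oxygen and the methylene carbon, and both atoms are neutral.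

One level throughout, B3LYP-D3(BJ)/def2-SVP, geometries and harmonic frequencies included; 298.15 K, an ideal gas at 1 atm; in this class one molecule passes through the saddle point; each barrier is taken from the minimum at the reactant end of the path. To reach a free energy of activation the electronic barrier is corrected for zero-point energy, for thermal enthalpy and, through minus the temperature times its change, for entropy. This step's barrier: 37.9 kcal/mol in electronic energy, 35.4 kcal/mol in free energy; the correction is -2.5 kcal/mol. By itself the entropy term is -0.8 kcal/mol: on one molecule's way to the saddle point, translation and nearly all rotation stay as they were. In the 137 steps counted for this class the median correction is -2.3 kcal/mol, four in five from -3.4 kcal/mol to -0.6 kcal/mol; this step's correction lies inside that range. On a further step of the class take 2.3 kcal/mol off the electronic barrier and keep a margin of 1.7 kcal/mol: that held in at least four of five counted steps. 37.9 kcal/mol less 2.3 kcal/mol leaves 35.6 kcal/mol; computed: 35.4 kcal/mol; the gap, 0.2 kcal/mol, lies inside the margin.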